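How do I get from these two drawn structures to the barrier of this step?

Begin with the groups on and next to the reacting atoms, as drawn: `C/[N+:8]([CH2-:2])=[CH:4]/C#N.N#CC[N:3]=[CH2:9]>>C[N:8]1[CH2:2][N:3](CC#N)[CH2:9][C@H:4]1C#N`. Partner A is `[CH2-:2]/[N+:8](C)=[CH:4]\C#N`, which bears C2, C4 and N8, and partner B is `[CH2:9]=[N:3]CC#N`, which bears N3 and C9. In partner A, C4 carries a cyano group and one hydrogen and is double-bonded to N8. N8 carries a methyl group and a formal positive charge, and C2 is a methylene end with a formal negative charge. In partner B, N3 carries a cyanomethyl group and is double-bonded to C9, a methylene end.

The step drawn here, read from left to right, is a 1,3-dipolar cycloaddition of an azomethine ylide to an imine.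

Now read off what has to change. Two bonds form, C4-C9 and C2-N3. C9-N3 and C4-N8 each drop to a single bond. The product, `CN1CN(CC#N)C[C@H]1C#N`, holds a five-membered ring. That leaves several open questions. How long are the new bonds at the transition state? How far have they come? Which partner gives electrons, and what does it cost to bend each partner into shape?

Take the lengths to begin with. The optimised structure has C4-C9 at 2.24 Å and C2-N3 at 2.26 Å at the transition state. For comparison, the finished ring has C4-C9 at 1.53 Å at the product end of the path and C2-N3 at 1.46 Å.

To measure progress we need a scale: the charges are IAO charges and the bond orders are of Wiberg's kind, in the IAO basis, at B3LYP-D3(BJ)/def2-SVP. On that scale, C4-C9 has covered 35% of the way to its product bond order at the transition state, and C2-N3 has covered 30% of the way to its product bond order. The bonds already present in the partners show a C9-N3 bond order of 1.58 and a C2-N8 bond order of 1.44.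

Where between reactant and product does this point lie? The two forming bonds have made 33% of their change in bond order on average, and this is an early transition state. As for the course of the path, the path has a single stage.

Next, the direction of electron flow. Partner A has given up 0.18 e of charge at the transition state, and partner B has taken up 0.18 e of charge at the transition state. Partner A's methylene end shows -0.28 e on C2 at the reactant end of the path and -0.14 e on C2 at the transition state. Partner B's imine nitrogen shows -0.27 e on N3 at the reactant end of the path and -0.33 e on N3 at the transition state.

Now we can turn to energies, and a convention comes with them: the level is ωB97M-V/def2-TZVP//B3LYP-D3(BJ)/def2-SVP in the gas phase, the energies are given in enthalpy and a barrier is counted from the complex of the two partners, unless something else is named. What does the bending cost? The calculation finds an electronic distortion energy of partner A of 12.1 kcal/mol at B3LYP-D3(BJ)/def2-SVP in the gas phase. For the other partner it finds an electronic distortion energy of partner B of 7.1 kcal/mol at B3LYP-D3(BJ)/def2-SVP in the gas phase. What do the bent partners offer each other in return? Against those costs stands an electronic interaction energy of -22.4 kcal/mol between the two distorted partners at the transition state at B3LYP-D3(BJ)/def2-SVP in the gas phase.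

So how high is the step? In the computed path it has an 8.2 kcal/mol barrier above the complex of the two partners, in enthalpy at ωB97M-V/def2-TZVP//B3LYP-D3(BJ)/def2-SVP in the gas phase. And where does it end? The path closes with a reaction energy of -42.4 kcal/mol between the minima at the two ends of the path, in enthalpy at ωB97M-V/def2-TZVP//B3LYP-D3(BJ)/def2-SVP in the gas phase.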